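Let us start with what the forecaster has in front of it: the drawn structures, the bonds that change, the level, the medium and the question asked. It has no number of the calculation, so the board holds no energy, no length and no charge for any point on the path.

The reaction we write up is `C[C:1](C)=[O+:8][C-:4](C)O.[CH4:6]>>C[CH:1](C)[O:8][C:4](C)(O)[CH3:6]`. Here partner A is `C[C:1](C)=[O+:8][C-:4](C)O`, which bears C1, C4 and O8, and partner B is `[CH4:6]`, which bears C6 and H6.

We read the drawing slowly. C1 carries two methyl groups and a double bond to the positively charged O8. O8 is joined to C4, which bears the formal negative charge, a methyl group and a hydroxyl group. Two bonds form and one breaks: C4-C6 forms, C1-H6 forms, and C6-H6 breaks. In the product C1 holds the former H6, and C4 holds the methyl carbon C6.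

The forecaster reasoned that H6 would travel as a hydride to the positive carbon C1. It thought that the carbanionic C4 would capture C6 in the same motion. The forecaster judged the carbon-hydrogen bond of methane to be strong and unactivated. It expected that bond to need considerable stretching before the hydride could be delivered. The forecaster argued that the collapse of the charged partner to a neutral product would supply a large driving force. It guessed a figure for the barrier from these two pulls. The forecaster guessed a value for the stretched C6-H6 and a somewhat longer value for the forming C1-H6. It concluded that bond breaking and bond making would balance at a central transition state.

Now we turn to the calculation. For its energies, barriers are counted from the complex of the two partners; unless something else is named they are given in electronic energy, in the gas phase, at ωB97M-V/def2-TZVP//B3LYP-D3(BJ)/def2-SVP.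

We begin with the frontier orbitals of the pair. Across the two partners, the gap from the HOMO of partner A to the LUMO of partner B at B3LYP-D3(BJ)/def2-SVP, 5.8 eV, is smaller than the gap from the HOMO of partner B to the LUMO of partner A at B3LYP-D3(BJ)/def2-SVP, 9.9 eV.

Then comes the price of reshaping each partner for the saddle point. In the calculation, the electronic distortion energy of partner A at B3LYP-D3(BJ)/def2-SVP in the gas phase, 20.7 kcal/mol, and that of partner B, 19.8 kcal/mol, are about the same. With the interaction between the distorted partners on the board, the 20.7 kcal/mol of electronic energy to distort partner A, the 19.8 kcal/mol of electronic energy to distort partner B and the electronic interaction energy of -26.1 kcal/mol between them add up to the barrier of 14.4 kcal/mol in electronic energy above the separated molecules at B3LYP-D3(BJ)/def2-SVP in the gas phase.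

The height we came for is a barrier of 16.4 kcal/mol in electronic energy above the complex of the two partners at ωB97M-V/def2-TZVP//B3LYP-D3(BJ)/def2-SVP in the gas phase. The blind forecast of 29.0 kcal/mol for the barrier in electronic energy above the complex of the two partners at ωB97M-V/def2-TZVP//B3LYP-D3(BJ)/def2-SVP in the gas phase came out 12.6 kcal/mol too high.

Now we go through the saddle point bond by bond. For the breaking bond we have a C6-H6 distance of 1.10 Å at the reactant end of the path and a C6-H6 distance of 1.33 Å at the transition state. The forecast of 1.30 Å for C6-H6 came out 0.03 Å too short, which counts as a hit.

The receiving side of the hydrogen comes next, with a C1-H6 distance of 1.11 Å at the product end of the path and a C1-H6 distance of 1.47 Å at the transition state. As for that distance, the forecast of 1.40 Å for C1-H6 came out 0.07 Å too short, which counts as a hit.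

The remaining new bond shows a C4-C6 distance of 2.46 Å and a C4-C6 distance of 1.53 Å at the product end of the path.

How far has each bond come on the way to the product? Here by bond order is meant the Wiberg bond order in the IAO basis, by charge the IAO charge, at B3LYP-D3(BJ)/def2-SVP. The two partners trade charge at the saddle point: partner A has given up 0.10 e of charge at the transition state, and partner B has taken up 0.10 e of charge at the transition state.

The optimised structure carries C4-C6 with a bond order of 0.26 at the transition state, C1-H6 with a bond order of 0.40 and C6-H6 with a bond order of 0.56. Along the path the bonds change in one stage, and along the path C1-H6 and C6-H6 change together.

On the scale of each bond's own change, C4-C6 has covered 26% of the way to its product bond order at the transition state, C1-H6 has covered 42% of the way to its product bond order and C6-H6 has covered 42% of the way to its product bond order. On average the three forming and breaking bonds stand at 37% of their change in bond order. The blind forecast that the transition state would be central does not hold: this is an early transition state.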